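`C[Si](C)(C)O/[C:9](=[CH:8]/[O:3][C:7](C)=O)[C:6](C)=[O:4]>>C[Si](C)(C)O/[C:9]([CH:8]=[O:3])=[C:6](\C)[O:4][C:7](C)=O`

`C[C:7](=O)[O:3]/[CH:8]=[C:9](/Oc1ccccc1)[C:6](C)=[O:4]>>C[C:7](=O)[O:4]/[C:6](C)=[C:9](/Oc1ccccc1)[CH:8]=[O:3]`

The pair shown is made of two reactions of a single class: from left to right as drawn, a 1,5-shift of an acyl group between the two oxygens of an enol ester of a 1,3-dicarbonyl compound each time.

Both reactions share one frame: the three-carbon chain C8, C9, C6, with O3 on C8, O4 on C6, a hydrogen on C8, a methyl group on C6, and an acetyl group whose carbonyl carbon is C7. On the left-hand side of the trimethylsiloxy member and of the phenoxy member stands an enol ester: the acetyl group is attached at O3, and C6 with O4 is a ketone. On the right-hand side of each stands an isomeric enol ester: the acetyl group is attached at O4, and C8 with O3 is a formyl group. The right-hand side has the O4-C7 bond, which the left-hand side has not, and the O3-C7 bond is gone. C8-O3 rises to a double bond, C6-C9 rises to a double bond, O4-C6 drops to a single bond and C9-C8 drops to a single bond.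

The one group that differs is the substituent on C9: a trimethylsiloxy group in the trimethylsiloxy member, a phenoxy group in the phenoxy member, each attached through its own oxygen atom. On both sides of each reaction the group stands on C9, an atom of both C6-C9 and C9-C8. It is next to C6 and C8, the atoms that carry O4 and O3. From O3, O4 and C7 it stands further off: C9 has a bond to none of them.

The same structures, those optimised at B3LYP-D3(BJ)/def2-SVP, are used at both levels; only the level changes; the reaction energies stay electronic and in the gas phase; either member's reaction energy is a difference between the reactant and the product, each at its lowest located minimum: right-hand side less left-hand side; reaction energies are ranked with their signs, the more negative being the lower, and not ranked at 1.0 kcal/mol or less apart.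

Taken at B3LYP/def2-SVP, the reaction energy is 1.6 kcal/mol in the trimethylsiloxy member's case and -0.3 kcal/mol in the phenoxy member's: a difference of 1.9 kcal/mol, and the phenoxy member lies lower.

At B3LYP-D3(BJ)/def2-SVP the reaction energy of the trimethylsiloxy member is 1.1 kcal/mol and that of the phenoxy member -0.2 kcal/mol: the phenoxy member is lower in reaction energy by 1.3 kcal/mol.

The phenoxy member's reaction energy less the trimethylsiloxy member's equals the energy of an exchange on paper, in which the phenoxy member's reaction runs forwards and the trimethylsiloxy member's backwards.

On going from B3LYP/def2-SVP to B3LYP-D3(BJ)/def2-SVP the reaction energy of the trimethylsiloxy member shifts by -0.5 kcal/mol, the one of the phenoxy member by +0.1 kcal/mol: the difference goes from -1.9 kcal/mol to -1.3 kcal/mol, a change of 0.6 kcal/mol.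

From 235 reactions of this class 311 pairs were formed and counted: the median shift of a reaction energy is 0.6 kcal/mol in size, the median change of a difference 0.3 kcal/mol; eight in ten differences change by 1.0 kcal/mol or less; of 104 pairs with a lower member at B3LYP/def2-SVP, that member is still the lower at B3LYP-D3(BJ)/def2-SVP in 61, the other one in 2, and the call is too close in 41; this pair was itself counted.

On a further pair from this class, the difference at B3LYP/def2-SVP serves as the estimate at B3LYP-D3(BJ)/def2-SVP, to within 1.0 kcal/mol eight times out of ten; the lower member stays the lower in 61 of 104 pairs that can be ranked; the 0.3 kcal/mol of a difference compares with 0.6 kcal/mol for a reaction energy on its own: at least double; the accuracy of either level is not what these counts test.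

In this pair the difference changes by 0.6 kcal/mol, within the rule's 1.0 kcal/mol; and the phenoxy member keeps the lower reaction energy from B3LYP/def2-SVP to B3LYP-D3(BJ)/def2-SVP.

How often such an estimate holds was counted on some computed cases of the class; for further cases it may hold less often.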